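In `[N-:6]=[N+:3]=[O:5].C[Si](C)(C)/[CH:2]=[CH:8]/C>>C[Si](C)(C)[C@@H:2]1[O:5][N:3]=[N:6][C@H:8]1C` two bonds have to be made, O5-C2 and N6-C8. O5 ends up on C2, the carbon carrying the trimethylsilyl group, and N6 ends up on C8, the carbon carrying the methyl group. Nothing is broken outright, but C2-C8 drops to a single bond and O5-N3 drops to a single bond as well. The product ring has five atoms: C2, O5, N3, N6 and C8.

The step drawn here, read from left to right, is a 1,3-dipolar cycloaddition of nitrous oxide to an alkene.

Before I plan around a number, I want to know what that number is. How high is the saddle point between these two molecules? In which kind of energy is that height quoted, and from where is it counted? How far does the figure move when either choice changes?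

For a start, the level is ωB97M-V/def2-TZVP//B3LYP-D3(BJ)/def2-SVP in the gas phase, the energies are given in electronic energy and a barrier is counted from the separated molecules, unless something else is named. The calculation puts the climb to the saddle point at a barrier of 27.7 kcal/mol at ωB97M-V/def2-TZVP//B3LYP-D3(BJ)/def2-SVP in the gas phase, in electronic energy, above the separated molecules.

Zero-point energy is the vibrational energy that every molecule keeps even at absolute zero. With it included, the step costs a barrier of 28.7 kcal/mol at ωB97M-V/def2-TZVP//B3LYP-D3(BJ)/def2-SVP in the gas phase, in electronic energy with zero-point energy, above the separated molecules. The enthalpy version is a barrier of 27.9 kcal/mol at ωB97M-V/def2-TZVP//B3LYP-D3(BJ)/def2-SVP in the gas phase, in enthalpy, above the separated molecules. Next comes free energy, where the saddle point stands at a barrier of 39.8 kcal/mol at ωB97M-V/def2-TZVP//B3LYP-D3(BJ)/def2-SVP in the gas phase, in free energy (harmonic, 1 atm), above the separated molecules. A change in the treatment of the low modes brings a barrier of 40.1 kcal/mol at ωB97M-V/def2-TZVP//B3LYP-D3(BJ)/def2-SVP in the gas phase, in free energy (low modes after Grimme, 1 atm), above the separated molecules. The other standard state brings a barrier of 37.9 kcal/mol at ωB97M-V/def2-TZVP//B3LYP-D3(BJ)/def2-SVP in the gas phase, in free energy (harmonic, 1 M), above the separated molecules for the harmonic treatment and a barrier of 38.3 kcal/mol at ωB97M-V/def2-TZVP//B3LYP-D3(BJ)/def2-SVP in the gas phase, in free energy (low modes after Grimme, 1 M), above the separated molecules for the low-mode one.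

All of these figures use the separated molecules as their zero. Where else can the count begin? The climb is then a barrier of 30.9 kcal/mol at ωB97M-V/def2-TZVP//B3LYP-D3(BJ)/def2-SVP in the gas phase, in electronic energy, above the complex of the two partners. The free-energy counterpart is a barrier of 34.7 kcal/mol at ωB97M-V/def2-TZVP//B3LYP-D3(BJ)/def2-SVP in the gas phase, in free energy (harmonic, 1 atm), above the complex of the two partners.

How far apart do the two zeros lie? Counted from the complex of the two partners the barrier in electronic energy at B3LYP-D3(BJ)/def2-SVP in the gas phase is 5.0 kcal/mol higher than counted from the separated molecules. Keep basis-set superposition in mind: with a double-zeta basis, partners that sit close use each other's basis functions, so the complex and the saddle point both come out a few kcal/mol too low relative to the separated molecules.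

Where does the step lead? The path shows a -2.0 kcal/mol reaction energy at B3LYP-D3(BJ)/def2-SVP in the gas phase, in electronic energy, between the minima at the two ends of the path. The step has a -7.8 kcal/mol reaction energy at ωB97M-V/def2-TZVP//B3LYP-D3(BJ)/def2-SVP in the gas phase, in electronic energy, between the minima at the two ends of the path.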